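Take nothing on trust and begin with the drawing: `O=[C:6]([CH:1]=[N+:2]=[N-:9])[CH2:3]Cc1c(F)c(F)c(F)c(F)c1F>>[N:9]#[N:2].O=[C:6]=[CH:1][CH2:3]Cc1c(F)c(F)c(F)c(F)c1F`. On the left, C1 carries one hydrogen and two heavier neighbours, N2 and C6. N2 is the middle atom of the diazo group, with N9 at its end, and the formal charges sit on these two nitrogens: plus on N2, minus on N9. C6 is a carbonyl carbon: it holds the oxygen and stands between C1 and C3. C3 is a methylene group, bonded to C6 and to a second methylene, and that second methylene joins it to a phenyl ring with five fluorine atoms. On the right, N2 and N9 have left as dinitrogen, a molecule of its own, while C1 carries one hydrogen, C3 and C6, and C6 still holds the oxygen.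

The step drawn here, read from left to right, is a Wolff rearrangement.

Read the drawing bond by bond. C1-N2 breaks. C3-C6 breaks. C3-C1 forms, so C3 has moved from C6 to C1. C6-C1 rises to a double bond. N2-N9 is drawn double on the left and triple on the right. Two bonds break and one forms. The drawing shows only the two ends.

The bond orders are of Wiberg's kind, in the IAO basis. The level is B3LYP-D3(BJ)/def2-SVP in the gas phase and the energies are given in electronic energy, unless something else is named; a barrier is counted from the minimum at the reactant end of the path.

Where, then, does the transition state lie? The transition state lies at 41% of the stretch of the path in which the bonds change, and judged by how far the bond changes have come, the transition state is central.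

Does C1-N2 go together with the shift of C3, or do the bonds move one after the other? Along the path C1-N2 changes before C3-C1, and along the path C1-N2 changes before C3-C6. The path runs in one stage.

Is that sequence still visible at the transition state, with C1-N2 set against the bonds at C3? At the transition state, C3-C1 is less advanced than C1-N2, and C1-N2 is further along than C3-C6 at the transition state.

Which distances does C1 have to N2 and to C3 at the top, and what of C3-C6? At 41% of the stretch of the path in which the bonds change the electronic energy at B3LYP-D3(BJ)/def2-SVP in the gas phase is 44.7 kcal/mol above the minimum at the reactant end of the path, with C3-C1 at 2.21 Å (bond order 0.19), C3-C6 at 1.60 Å (0.80), C1-N2 at 2.23 Å (0.19).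

How high a barrier is that? The step has to pass a 44.7 kcal/mol barrier in electronic energy above the minimum at the reactant end of the path at B3LYP-D3(BJ)/def2-SVP in the gas phase. Beside it stands a 34.6 kcal/mol barrier in electronic energy above the minimum at the reactant end of the path at ωB97M-V/def2-TZVP//B3LYP-D3(BJ)/def2-SVP in the gas phase.

Further on, what still ties C3 to C6, and how much already ties it to C1? At 73% of the stretch of the path in which the bonds change the electronic energy at B3LYP-D3(BJ)/def2-SVP in the gas phase is 29.4 kcal/mol above the minimum at the reactant end of the path, with C3-C1 at 1.87 Å (bond order 0.64), C3-C6 at 1.90 Å (0.31), C1-N2 at 2.68 Å (0.01).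

At 73% of that stretch the path is not yet at its end: the energy there lies 53.7 kcal/mol above the minimum at the product end of the path. For the step, the calculation gives a -24.3 kcal/mol reaction energy in electronic energy between the minima at the two ends of the path at B3LYP-D3(BJ)/def2-SVP in the gas phase. With the geometries unchanged, a better level, ωB97M-V/def2-TZVP, gives this step a reaction energy of -34.7 kcal/mol.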